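With an ethyl group next to one reacting carbon and a propyl group next to the other, the step is drawn as `CC[C:5]#[N+:7][CH2-:1].CCC[C:6]#[N:9]>>CCC[C:6]1=[N:9][CH2:1][N:7]=[C:5]1CC`. As drawn, from left to right, this step is a 1,3-dipolar cycloaddition of a nitrile ylide to a cyano group.

In the nitrile ylide, C5 carries the ethyl group and a triple bond to N7. N7 bears a formal positive charge, and its other neighbour is C1, a methylene end with a formal negative charge. The second molecule is an uncharged nitrile, in which C6 carries the propyl group and a triple bond to N9. Two bonds form: C5-C6 joins the two carbons that carry the alkyl groups, and C1-N9 joins the methylene end to the nitrile nitrogen. C6-N9 is a double bond in the product, and the triple bond at N7 is drawn there as a double bond to C5. The product is a five-membered ring of C5, C6, N9, C1 and N7, with no formal charge on any atom. C1 is the one saturated ring carbon, flanked by N7 and N9.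

Barriers are told in electronic energy, at B3LYP-D3(BJ)/def2-SVP; every structure stays as optimised in the gas phase; a solvent model changes the energy alone; a barrier is counted from the separated molecules. From the gas phase to a conductor-like polarizable continuum model of acetonitrile this step's barrier goes from 5.5 kcal/mol to 7.5 kcal/mol: a change of +2.0 kcal/mol. Taking the 34 counted steps of the class together, a median shift of +2.0 kcal/mol is found, and a span of +0.4 kcal/mol to +3.8 kcal/mol for eight of ten; this step belongs to those counted and lies within that span. Where a further step of this class comes in, add 2.0 kcal/mol to the value in the gas phase, and the result estimates that step's barrier in the conductor-like model of acetonitrile, in most cases within 1.8 kcal/mol, the span's greatest distance from the median; what the margin covers is the shift's spread among the counted steps, not a model's error; at 1.8 kcal/mol the margin is over half of the median's 2.0 kcal/mol: the rule says which way the barrier shifts rather than how far. Put to this step, the rule gives 5.5 kcal/mol plus 2.0 kcal/mol, or 7.5 kcal/mol: to the tenth the barrier computed in the conductor-like model of acetonitrile; without the 2.0 kcal/mol of the rule the gap is 2.0 kcal/mol.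

How often such an estimate holds was counted on some computed cases of the class; for further cases it may hold less often.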